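Which bonds have to be made and broken, named by their atom labels, in `[BH3-:9][NH3+:6].c1ccc(/[N:8]=[CH:4]/C2CC2)cc1>>[BH2:9][NH2:6].c1ccc([NH:8][CH2:4]C2CC2)cc1`?

The step drawn here, read from left to right, is a transfer of two hydrogens from an amine borane to an imine.

H6-N8 forms and H9-C4 forms. H6-N6 breaks and B9-H9 breaks. H6 passes from N6 to N8, and H9 passes from B9 to C4.

What gives up the two hydrogens? The amine borane `[BH3-:9][NH3+:6]` consists of a boron atom, B9, joined to a nitrogen atom, N6. As drawn, B9 carries three hydrogens and a formal negative charge, and N6 carries three hydrogens and a formal positive charge.

What takes them up? The imine `[CH:4](=[N:8]\c1ccccc1)/C1CC1` has a double bond between N8 and C4. N8 bears a phenyl ring. C4 bears one hydrogen and a cyclopropyl ring of three carbons.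

What stands on the product side? The boron compound `[BH2:9][NH2:6]` has two hydrogens on B9 and two on N6, and neither atom carries a formal charge. In the amine `c1ccc([NH:8][CH2:4]C2CC2)cc1`, C4-N8 drops to a single bond. N8 bears the former H6, the phenyl ring and C4. C4 bears the former H9, a second hydrogen, N8 and the cyclopropyl ring, and it stands as a methylene group between N8 and that ring.

Both levels are run on one set of geometries, from B3LYP-D3(BJ)/def2-SVP; reaction energies are differences between the separate, relaxed molecules of the two sides; electronic energies in the gas phase are used throughout.

This step's reaction energy reads -30.1 kcal/mol at M06-2X/def2-TZVP and -29.0 kcal/mol at ωB97M-V/def2-TZVP: the reaction energy shifts by +1.1 kcal/mol.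

Among the 127 steps counted for this class, the median shift is +1.2 kcal/mol and eight of ten fall between +0.8 kcal/mol and +1.6 kcal/mol; this step is among those counted and lies inside that span.

With a further step of this class in hand, add 1.2 kcal/mol to the value at M06-2X/def2-TZVP, and the result estimates that step's reaction energy at ωB97M-V/def2-TZVP, usually to within 0.4 kcal/mol, as far as that span reaches from the median; the margin is on the shift between the two levels alone, not on how accurate either level is.

Applied to this step, the rule turns -30.1 kcal/mol into -28.9 kcal/mol (plus 1.2 kcal/mol), against -29.0 kcal/mol at ωB97M-V/def2-TZVP, a gap of 0.1 kcal/mol, inside the margin.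

How often such an estimate holds was counted on some computed cases of the class; for further cases it may hold less often.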